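`C[O:8][C:7](=O)[CH:2](C)[N:6]=O`

Three bonds have to change hands in this fragmentation: O8-N6 forms, C2-N6 breaks, and C7-O8 breaks. The bond C2-C7 rises to a double bond in the same step. The starting material is `C[O:8][C:7](=O)[CH:2](C)[N:6]=O`. In it C2 carries a methyl group, the nitroso nitrogen N6 and the ester carbon C7, and C7 in turn holds the methoxy oxygen O8. The products are `C[CH:2]=[C:7]=O` and `C[O:8][N:6]=O`. Read from the drawn structures, the methoxy group leaves C7 and arrives at N6, while N6 lets go of C2. What remains of the carbon skeleton is a cumulated unit, in which C7 is doubly bonded to C2 on one side and to its carbonyl oxygen on the other.

The four atoms C2, C7, O8 and N6 are the ones that react, and at the saddle point they form a ring of four atoms. The saddle point and the minima on both sides of it were optimised at B3LYP-D3(BJ)/def2-SVP in the gas phase. The other levels considered are single points on those structures.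

Two questions are open for this case. How high is the barrier of such an exchange through a four-membered ring? And by how much does that number move when the level is changed while the structures are kept?

A convention is needed at this point: barriers are counted from the minimum at the reactant end of the path; unless something else is named they are given in electronic energy, in the gas phase, at B3LYP-D3(BJ)/def2-SVP.

The shifts come ahead of the absolute values. The dispersion correction is taken up at the start, and at B3LYP-D3(BJ)/def2-SVP, in electronic energy, the D3(BJ) dispersion term moves the barrier, counted from the minimum at the reactant end of the path, by 0.3 kcal/mol, which counts as about the same. The next comparison changes the level as a whole, and set against B3LYP-D3(BJ)/def2-SVP, ωB97M-V/def2-TZVP//B3LYP-D3(BJ)/def2-SVP raises the barrier, counted from the minimum at the reactant end of the path, by 8.4 kcal/mol, both in electronic energy in the gas phase.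

The barriers themselves can then be set side by side in the corresponding order of levels. For this one saddle point, the barrier in electronic energy above the minimum at the reactant end of the path in the gas phase, always with the saddle point and the minima on both sides as optimised at B3LYP-D3(BJ)/def2-SVP, comes to 51.6 kcal/mol at B3LYP-D3(BJ)/def2-SVP, 52.0 kcal/mol at B3LYP/def2-SVP and 60.1 kcal/mol at ωB97M-V/def2-TZVP.

The energy balance between the two ends of the path is a separate matter. At the geometry's own level the calculation yields a reaction energy of 29.4 kcal/mol in electronic energy between the minima at the two ends of the path at B3LYP-D3(BJ)/def2-SVP in the gas phase. Leaving out the dispersion term gives a reaction energy of 27.4 kcal/mol in electronic energy between the minima at the two ends of the path at B3LYP/def2-SVP//B3LYP-D3(BJ)/def2-SVP in the gas phase. The third level returns a reaction energy of 29.7 kcal/mol in electronic energy between the minima at the two ends of the path at ωB97M-V/def2-TZVP//B3LYP-D3(BJ)/def2-SVP in the gas phase.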